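Which bonds, by their atom labels, have to be made and broken in `C[O:6][C:3](=[O:9])/[CH:8]=[CH:5]/N>>C[O:6][C@H:5](N)[CH:8]=[C:3]=[O:9]`? The class of this step gathers steps that start from one molecule, drawn from two public data sets and recomputed alike, in each of which, as here, a carbon-oxygen bond forms, a carbon-oxygen bond breaks, a carbon-carbon single bond becomes a double bond and a carbon-carbon double bond becomes a single bond. The class takes in which changing bonds share an atom and leaves out all else in a structure; in size the members go up to 10 non-hydrogen atoms. You start with the molecule on the left. It is a methyl ester of an acrylic acid: C3 is the ester carbon, with the carbonyl oxygen O9 and the methoxy oxygen O6 on it, and C3 is joined to the alkene carbon C8. The double bond C8-C5 is drawn trans, with the ester group on C8 and an amino group on C5, and each of these two alkene carbons carries one hydrogen. What has to happen? C5-O6 forms and C3-O6 breaks, so the methoxy group passes from the ester carbon to the carbon that bears the amino group. C8-C5 drops to a single bond and C3-C8 rises to a double bond. Where are the reacting atoms at the saddle point? Four of the five labelled atoms, C3, C8, C5 and O6, form a ring there, and O9 lies outside it. The product you arrive at is a ketene: C3 now has two double bonds, to C8 and to O9, and no other substituent. C5 is a new stereocentre, bearing the methoxy group, the amino group, a hydrogen and C8. Barriers from the minimum at the reactant end of the path, in electronic energy, in the gas phase, on geometries optimised at B3LYP-D3(BJ)/def2-SVP. -1.3 kcal/mol: by so much this step's barrier moves from B3LYP/def2-SVP, 51.4 kcal/mol, to B3LYP-D3(BJ)/def2-SVP, 50.1 kcal/mol. Eight of ten of the 302 steps of its class computed alike show a move between -1.1 kcal/mol and +0.2 kcal/mol, with a median of -0.4 kcal/mol: this step lies under the lower end of that span. In the median the class hardly moves, by -0.4 kcal/mol: what matters is the allowance; for a next step of this class computed alike, add the class's median to its barrier at B3LYP/def2-SVP and allow 0.7 kcal/mol either way for the barrier at B3LYP-D3(BJ)/def2-SVP: in the class itself that held for eight of ten or more of the steps. Left as it stands, this step's 51.4 kcal/mol at B3LYP/def2-SVP lies 1.3 kcal/mol from its barrier at B3LYP-D3(BJ)/def2-SVP; with the median added the sum reads 51.0 kcal/mol and misses by 0.9 kcal/mol: outside the allowance. This step is one of the 302 steps counted.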